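Student: how close can someone come to the barrier and the transition state of this ring closure from the drawn structures alone?

Let us begin with what the forecaster could see, and what stayed hidden. It saw the two drawn molecules, the list of bonds that change, and the method and medium; no number of the calculation was shown to it. The whole reaction reads `N#CC[N:3]=[N+:7]=[N-:9].CC[C:8]#[C:2]C>>CC[c:8]1[n:3](CC#N)[n:7][n:9][c:2]1C`. To fix the names, partner A is `N#CC[N:3]=[N+:7]=[N-:9]`, which bears N3, N7 and N9, and partner B is `C[C:2]#[C:8]CC`, which bears C2 and C8. From the drawing alone, N3-C8 forms and N9-C2 forms, and a five-membered ring with three nitrogen atoms results. N3 carries the cyanomethyl group, C8 the ethyl group, and C2 a methyl group.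

Now the reasoning. The forecaster reasoned that two alkyl groups on the triple bond would give the orbitals no bias that could ease the reaction. It thought that the cyano group, acting through a methylene, would change the other molecule only slightly. The forecaster concluded that both molecules should behave like their plain parents, so that the barrier should be that of an ordinary thermal addition of this type. It expected the cost of bringing two molecules together to add to the barrier in free energy. On the geometry, the forecaster argued that methyl and ethyl differ too slightly to set the two carbon ends apart, so that the two new bonds should come out alike in length. It expected the bond at the ethyl side to be the somewhat longer one. For the position of the saddle point, the forecaster weighed the cost of deforming both molecules against the expected release of energy on making the ring, and it judged that the transition state would be central.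

Then the calculation, beginning with the geometry. The optimised saddle point has N3-C8 measuring 2.26 Å at the transition state. On this distance, the forecast of 2.22 Å for N3-C8 is 0.04 Å shorter than the calculated value and counts as a hit. The other new contact appears as N9-C2 measuring 2.16 Å. The forecast of 2.18 Å for N9-C2 is 0.02 Å longer than the calculated value and counts as a hit. For scale, the ring at the end of the path has N3-C8 measuring 1.37 Å at the product end of the path and N9-C2 measuring 1.37 Å.

How far have the bonds come at that point? A convention is needed here: the charges are IAO charges and the bond orders are of Wiberg's kind, in the IAO basis, at B3LYP-D3(BJ)/def2-SVP. In the calculation N3-C8 stands at 19% of its change in bond order at the transition state, and N9-C2 stands at 23% of its change in bond order. The average is the next thing to ask for: the two forming bonds have made 21% of their change in bond order on average. The triple bond of partner B appears as C8-C2 with a bond order of 2.47. Where the saddle point lies along the path: the blind forecast that the transition state would be central does not hold: this is an early transition state.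

How does charge pass between the two molecules? Computed at the saddle point, partner A has taken up 0.08 e of charge at the transition state. The orbital energies stand beside this: the gap from the HOMO of partner A to the LUMO of partner B at B3LYP-D3(BJ)/def2-SVP, 9.1 eV, is larger than the gap from the HOMO of partner B to the LUMO of partner A at B3LYP-D3(BJ)/def2-SVP, 5.2 eV.

What remains is the height of the climb, and for that the energy convention must be stated: energies are given in free energy (harmonic, 1 atm) at ωB97M-V/def2-TZVP//B3LYP-D3(BJ)/def2-SVP in the gas phase, unless something else is named, and a barrier is counted from the complex of the two partners. The ring formation comes with a -59.9 kcal/mol reaction energy in free energy (harmonic, 1 atm) between the minima at the two ends of the path at ωB97M-V/def2-TZVP//B3LYP-D3(BJ)/def2-SVP in the gas phase. The climb itself comes out as a barrier of 25.8 kcal/mol in free energy (harmonic, 1 atm) above the complex of the two partners at ωB97M-V/def2-TZVP//B3LYP-D3(BJ)/def2-SVP in the gas phase. As for that height, the blind forecast of 30.0 kcal/mol for the barrier in free energy (harmonic, 1 atm) above the complex of the two partners at ωB97M-V/def2-TZVP//B3LYP-D3(BJ)/def2-SVP in the gas phase lies 4.2 kcal/mol over the calculated value.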